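Bonds at stake in `C[C@H:1]1[CH:5]=[C:6](C2CCC2)[CH2:3][C:8]1=[O:7]>>C/[CH:1]=[CH:5]/[C:6](C1CCC1)=[CH2:3].[C-:8]#[O+:7]`: C1-C8 and C3-C8, the two ring bonds of C8. The step drawn here, read from left to right, is a cheletropic loss of carbon monoxide from a cyclic ketone to a diene. The reactant is a five-membered ring ketone: C8 carries the carbonyl oxygen O7, with C1 and C3 as its two ring neighbours, and C5 and C6 complete the ring through the C5-C6 double bond. C1 is a stereocentre with a methyl group and one hydrogen. C3 is a methylene carbon with two hydrogens. C6 bears a cyclobutyl ring, and C5 one hydrogen. C1-C8 and C3-C8 break, and no bond forms between atoms that were apart. C8 leaves with O7 as carbon monoxide, drawn with a triple C8-O7 bond, a formal minus charge on C8 and a formal plus charge on O7. In the diene, C1-C5 rises to a double bond, C6-C3 rises to a double bond, and C5-C6 drops to a single bond. C3 is now a terminal methylene, C1 is no longer a stereocentre, and C1-C5 is drawn trans, with the methyl group on C1 opposite C6. A solvent model enters by single points alone, on the geometries optimised in the gas phase; all barriers rest on electronic energies from B3LYP-D3(BJ)/def2-SVP; each barrier stands above the reactant at its lowest located minimum. For this step the calculation gives a barrier of 54.3 kcal/mol in a conductor-like polarizable continuum model of acetonitrile and of 55.6 kcal/mol in the SMD (solvation model based on density) continuum model of acetonitrile: a change of +1.3 kcal/mol. Across the 453 steps counted in this class, the shift of the barrier has +1.3 kcal/mol as its median and +1.0 kcal/mol to +2.1 kcal/mol as the span of eight in ten; this step belongs to those counted and lies within that span. Turning to a further step of this class, add 1.3 kcal/mol to its barrier in the conductor-like model of acetonitrile to estimate the one in the SMD model of acetonitrile, in most cases within 0.8 kcal/mol, the farthest that the span runs from its median; what the margin covers is the shift's spread among the counted steps, not a model's error; at 0.8 kcal/mol the margin is over half of the median's 1.3 kcal/mol: the rule says which way the barrier shifts rather than how far. For the step at hand, 54.3 kcal/mol plus 1.3 kcal/mol gives 55.6 kcal/mol, the very value computed in the SMD model of acetonitrile, to the tenth; had nothing been added, 1.3 kcal/mol would lie between the two.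

How often such an estimate holds was counted on some computed cases of the class; for further cases it may hold less often.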